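Take the step as drawn: `CC(=O)/[CH:7]=[N+:4](/C)[O-:9].O=[N+]([O-])/[CH:3]=[CH:1]/C(F)(F)F>>CC(=O)[C@@H:7]1[N:4](C)[O:9][C@H:3]([N+](=O)[O-])[C@H:1]1C(F)(F)F`. What sits on the reacting atoms? C7 carries the acetyl group and a hydrogen, and its neighbour N4 carries a methyl group and O9. On the alkene, C3 bears the nitro group and C1 bears the trifluoromethyl group. Two bonds must form, C7-C1 and O9-C3, and a five-membered ring closes. C7-N4 drops to a single bond, and so does C1-C3. The step drawn here, read from left to right, is a 1,3-dipolar cycloaddition of a nitrone to an alkene.

How high a climb would you look for? The forecaster reasoned that the acetyl group withdraws from the nitrone and weakens the main orbital interaction; it expected a raised barrier. And how much energy should come out at the end? The forecaster reasoned that two pi bonds become two sigma bonds in a ring, and it expected a clearly exothermic step. The loss of conjugation of the nitro and acetyl groups should temper the gain.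

Now for the calculation, and for its convention: unless something else is named, barriers are counted from the separated molecules and given in electronic energy, in the gas phase, at ωB97M-V/def2-TZVP//B3LYP-D3(BJ)/def2-SVP. The saddle point stands at a 6.0 kcal/mol barrier at ωB97M-V/def2-TZVP//B3LYP-D3(BJ)/def2-SVP in the gas phase, in electronic energy, above the separated molecules. As to the climb, the blind forecast of 15.0 kcal/mol for the barrier in electronic energy above the separated molecules at ωB97M-V/def2-TZVP//B3LYP-D3(BJ)/def2-SVP in the gas phase was 9.0 kcal/mol too high.

What happens when you move away from the bare electronic energy? With zero-point energy you have a 7.0 kcal/mol barrier at ωB97M-V/def2-TZVP//B3LYP-D3(BJ)/def2-SVP in the gas phase, in electronic energy with zero-point energy, above the separated molecules. Enthalpy brings a 6.5 kcal/mol barrier at ωB97M-V/def2-TZVP//B3LYP-D3(BJ)/def2-SVP in the gas phase, in enthalpy, above the separated molecules. And free energy? Here you read a 20.8 kcal/mol barrier at ωB97M-V/def2-TZVP//B3LYP-D3(BJ)/def2-SVP in the gas phase, in free energy (harmonic, 1 atm), above the separated molecules. Treating the low modes differently, the calculation has a 21.6 kcal/mol barrier at ωB97M-V/def2-TZVP//B3LYP-D3(BJ)/def2-SVP in the gas phase, in free energy (low modes after Grimme, 1 atm), above the separated molecules.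

One more choice remains. The standard state is the reference pressure or concentration to which every species in a free energy is referred. Changing it, you meet an 18.9 kcal/mol barrier at ωB97M-V/def2-TZVP//B3LYP-D3(BJ)/def2-SVP in the gas phase, in free energy (harmonic, 1 M), above the separated molecules. The low-mode treatment then comes out as a 19.7 kcal/mol barrier at ωB97M-V/def2-TZVP//B3LYP-D3(BJ)/def2-SVP in the gas phase, in free energy (low modes after Grimme, 1 M), above the separated molecules.

From where do you count? A second zero yields a 13.2 kcal/mol barrier at ωB97M-V/def2-TZVP//B3LYP-D3(BJ)/def2-SVP in the gas phase, in electronic energy, above the complex of the two partners. In free energy, the same zero carries a 15.5 kcal/mol barrier at ωB97M-V/def2-TZVP//B3LYP-D3(BJ)/def2-SVP in the gas phase, in free energy (harmonic, 1 atm), above the complex of the two partners. How far apart do the two zeros lie? Counted from the complex of the two partners the barrier in electronic energy at B3LYP-D3(BJ)/def2-SVP in the gas phase is 10.8 kcal/mol higher than counted from the separated molecules. One caution: in a basis of this size each partner borrows the other's basis functions once the two are close, which lowers the complex and the transition state by a few kcal/mol against the separated molecules (basis-set superposition).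

Where does the step lead? The path has a reaction energy of -31.3 kcal/mol at ωB97M-V/def2-TZVP//B3LYP-D3(BJ)/def2-SVP in the gas phase, in electronic energy, between the minima at the two ends of the path. You also find a reaction energy of -23.7 kcal/mol at B3LYP-D3(BJ)/def2-SVP in the gas phase, in electronic energy, between the minima at the two ends of the path. The calculation gives a reaction energy of -38.6 kcal/mol at ωB97M-V/def2-TZVP//B3LYP-D3(BJ)/def2-SVP in the gas phase, in electronic energy, between the separate, relaxed molecules of the two sides. The blind forecast of -22.0 kcal/mol for the reaction energy in electronic energy between the separate, relaxed molecules of the two sides at ωB97M-V/def2-TZVP//B3LYP-D3(BJ)/def2-SVP in the gas phase was 16.6 kcal/mol too high.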